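In the ring closure `C[C:3](/[CH:8]=[N:1]/c1ccncc1)=[N+:7]=[N-:9]>>C[c:3]1[cH:8][n:1](-c2ccncc2)[n:9][n:7]1`, one bond has to be made, N1-N9, and none has to be broken. The remaining bookkeeping is a redistribution of bond order along the chain that carries N1 and N9. The reactant `C[C:3](/[CH:8]=[N:1]/c1ccncc1)=[N+:7]=[N-:9]` is an open chain. C3 bears a methyl group and is the carbon of a diazo unit, in which C3 is joined to N7 and N7 to the terminal nitrogen N9. C3 is also bonded to C8, the hydrogen-bearing carbon of an imine, and the imine nitrogen N1 carries a six-membered ring with one ring nitrogen, attached through the ring carbon opposite that nitrogen. As drawn, N7 has a formal positive charge, N9 a formal negative charge, and N1 none. Along the chain from N9 the atoms run N7, C3, C8, N1, so the two ends of this stretch of five atoms are N9 and N1, and joining them closes a ring. The product `C[c:3]1[cH:8][n:1](-c2ccncc2)[n:9][n:7]1` is that five-membered ring, a triazole with three adjacent nitrogens, N1, N9 and N7, and two carbons, C8 and C3. Read around the ring in one alternating drawing, C8-C3 gains double-bond character and N1-C8 and C3-N7 drop to single bonds. The formal charges of the diazo unit are gone in the product. The methyl group stays on C3, the hydrogen stays on C8 and the six-membered ring stays on N1, and the nitrogen of that ring stands outside the bonds that change. All the bond changes therefore lie within the atoms of the new ring. How high is the saddle point between the open chain and the ring?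

Energies are electronic, at B3LYP-D3(BJ)/def2-SVP; the barrier is counted from the minimum at the reactant end of the path; each number in a solvent rests on single points at the gas-phase geometries and is set against the gas phase; 0.5 kcal/mol or less counts as about the same. The calculation finds a barrier of 6.9 kcal/mol in the gas phase. For acetonitrile, the conductor-like model raises the barrier by 0.8 kcal/mol; SMD raises it by 0.2 kcal/mol: the second counts as about the same as in the gas phase. For toluene, the conductor-like model raises the barrier by 0.5 kcal/mol; SMD lowers it by 0.2 kcal/mol: both count as about the same as in the gas phase. Acetonitrile and toluene leave the barrier about where the other does, 0.3 kcal/mol apart, both in the conductor-like model. By charge is meant the IAO charge. The labelled atoms are N1, C3, N7, C8 and N9, the ring atoms of the product, and the bonds that change at them are N1-N9, C8-C3, N1-C8, C3-N7 and N7-N9. Signs aside, the labelled atoms bear 0.26 e less charge at the transition state than at the reactant end of the path. Of every 100 steps computed alike whose labelled atoms bear over 0.10 e less charge, signs aside, at the transition state, acetonitrile in the conductor-like model lowers the barrier in 31, leaves it about the same in 36 and raises it in 33: this step is one of the 33 with the higher barrier; in SMD acetonitrile leaves this step's barrier about the same.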